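Which bonds have to change in `C[N:4]=[C:1]=NC1CCCC1.C[C:8](=[O:5])[OH:2]>>C[NH:4]/[C:1](=N/C1CCCC1)[O:5][C:8](C)=[O:2]`, and what does each molecule become?

Two bonds have to be made, N4-H2 and C1-O5, and one has to be broken, O2-H2. The step drawn here, read from left to right, is an addition of a carboxylic acid to a carbodiimide over a ring of six, giving the O-acylisourea. Two molecules stand on the left. One is the carbodiimide `C[N:4]=[C:1]=NC1CCCC1`, with a methyl group on N4 and a cyclopentyl ring on the other nitrogen. The reacting carbon, C1, is the central atom of this molecule, and it carries no hydrogen. The other molecule is acetic acid, `C[C:8](=[O:5])[OH:2]`, in which C8 is the carboxyl carbon, O5 the carbonyl oxygen, O2 the hydroxyl oxygen and H2 the hydroxyl hydrogen. One molecule stands on the right, `C[NH:4]/[C:1](=N/C1CCCC1)[O:5][C:8](C)=[O:2]`. The new bond to C1 goes to O5, the oxygen that was the carbonyl oxygen of the acid. O5 is now the bridging oxygen between C1 and C8. O2 has lost H2, and C8-O2 rises to a double bond. O5-C8 drops to a single bond. The former H2 now sits on N4, which also keeps its methyl group, and N4-C1 drops to a single bond.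

Energies, geometries and harmonic frequencies alike come from B3LYP-D3(BJ)/def2-SVP, gas phase; throughout this class two molecules become one; for both reaction energies the reactant side's energy is taken off the product side's: a difference between the separate, relaxed molecules of the two sides. In electronic energy the reaction energy is -20.4 kcal/mol, with zero-point energy -17.9 kcal/mol: this step's correction comes to +2.5 kcal/mol. Every vibration keeps some energy even at absolute zero, its zero-point energy; two molecules end as one, so free motion has turned into further vibrations, and the product side holds more zero-point energy. Whatever the class, over 22,029 computed steps in which two molecules become one, the largest with 28 non-hydrogen atoms, the corrections centre on a median of +4.5 kcal/mol, with four in five between +3.4 kcal/mol and +5.6 kcal/mol; so a step of no known class is estimated by its electronic reaction energy plus 4.5 kcal/mol, with 1.1 kcal/mol as the margin. That count is mostly of cycloadditions, though, and a whole class of any kind can lie outside its margin. Among 49 counted steps of this class the median correction is +2.6 kcal/mol; +2.4 kcal/mol to +2.9 kcal/mol holds four in five; the step told here stands inside that range. The finer rule puts the reaction energy with zero-point energy of a further step of the class at its electronic reaction energy plus 2.6 kcal/mol, margin 0.3 kcal/mol (how far that range reaches from its median); the two margins come from how far the corrections scatter; the error of the level itself is in neither. Here the rule by the count of molecules yields -15.9 kcal/mol and the calculation -17.9 kcal/mol: a gap of 2.0 kcal/mol, outside that rule's margin of 1.1 kcal/mol. With the class's median instead, -20.4 kcal/mol plus 2.6 kcal/mol makes -17.8 kcal/mol, 0.1 kcal/mol away from the computed -17.9 kcal/mol, inside the class's margin of 0.3 kcal/mol; here the class's rule comes nearer.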